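`O=[c:2]1[o:4][c:7](-c2ccc(-c3cc(F)cc(F)c3)o2)[n:8][s:6]1>>O=[C:2]=[O:4].Fc1cc(F)cc(-c2ccc([C:7]#[N+:8][S-:6])o2)c1`

`C[Si](C)(C)Cc1ccc(-[c:7]2[n:8][s:6][c:2](=O)[o:4]2)o1>>C[Si](C)(C)Cc1ccc([C:7]#[N+:8][S-:6])o1.O=[C:2]=[O:4]`

As drawn, from left to right, either reaction is a loss of carbon dioxide from a 1,3,4-oxathiazol-2-one to a nitrile sulfide.

The single change between the two structures is the group on the furan ring: the 3,5-difluorophenyl member carries there a benzene ring with fluorine at both meta positions, and the (trimethylsilyl)methyl member a methylene carbon bonded to silicon, which bears three methyl groups. Each reactant consists of a five-membered heterocycle linked through a carbon-carbon single bond to a furan. The heterocycle runs C2, O4, C7, N8, S6 and back to C2; C2 is a carbonyl carbon with an exocyclic oxygen, and C7 bears the furan. In both reactions two ring bonds break, C7-O4 and S6-C2, and no new bond forms between atoms that were apart. C2 leaves with O4 and the carbonyl oxygen as carbon dioxide. The other product keeps the chain C7, N8, S6 on the furan: C7 and N8 are drawn with a triple bond, N8 with a positive formal charge and S6 with a negative one. The changed group stands on neither a reacting atom nor a neighbour of one: its furan carbon lies across the furan oxygen from the carbon that bears C7, with the furan ring between the group and C7. The group passes unchanged into the nitrile sulfide.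

Gaps of 1.0 kcal/mol or less are left uncalled; the geometries come from B3LYP-D3(BJ)/def2-SVP for both levels; the two barriers have one kind of zero: the reactant at its lowest located minimum; the numbers compared are electronic energies in the gas phase.

The 3,5-difluorophenyl member comes to a barrier of 35.6 kcal/mol at B3LYP/def2-SVP, the (trimethylsilyl)methyl member to one of 33.2 kcal/mol, a gap of 2.4 kcal/mol with the (trimethylsilyl)methyl member as the lower.

The 3,5-difluorophenyl member's barrier stands at 35.4 kcal/mol and the (trimethylsilyl)methyl member's at 32.5 kcal/mol at B3LYP-D3(BJ)/def2-SVP; between the two lies a gap of 2.9 kcal/mol, the (trimethylsilyl)methyl member being the lower.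

The barriers move by -0.2 kcal/mol for the 3,5-difluorophenyl member and by -0.7 kcal/mol for the (trimethylsilyl)methyl member between B3LYP/def2-SVP and B3LYP-D3(BJ)/def2-SVP; the (trimethylsilyl)methyl member's barrier less the 3,5-difluorophenyl member's makes a gap of -2.4 kcal/mol before the change and of -2.9 kcal/mol after, a move of 0.5 kcal/mol.

With 189 pairs of 157 reactions of this class counted, the same change of level moves a barrier by 0.2 kcal/mol in the median and a pair's gap by 0.1 kcal/mol, sizes without sign; eight of ten gaps move by 0.3 kcal/mol or less; 73 of the pairs have a gap that is called at B3LYP/def2-SVP: at B3LYP-D3(BJ)/def2-SVP the order is kept in 62 of these, turned round in none and too close to call in 11; this pair is among those counted.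

As for a further pair of this class, the estimate of the gap at B3LYP-D3(BJ)/def2-SVP is the gap at B3LYP/def2-SVP, to within 0.3 kcal/mol in eight cases of ten; against a gap's 0.1 kcal/mol, a barrier's own median move is 0.2 kcal/mol: twice as much or more; these numbers are on the change of level alone, not on how true either level is.

Worked on this pair: a move of 0.5 kcal/mol, beyond the 0.3 kcal/mol that eight of ten keep; the order of the two holds, with the (trimethylsilyl)methyl member the lower at B3LYP/def2-SVP as at B3LYP-D3(BJ)/def2-SVP.

How often such an estimate holds was counted on some computed cases of the class; for further cases it may hold less often.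

With the geometries unchanged, a better level, ωB97M-V/def2-TZVP, gives barriers of 43.9 kcal/mol for the 3,5-difluorophenyl member and 39.5 kcal/mol for the (trimethylsilyl)methyl member.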